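Notes to self, ketene plus alkyne, one step: `O=[C:5]=[C:8](Cl)Cl.C[C:4]#[CH:7]>>C[C:4]1=[CH:7][C:5](=O)[C:8]1(Cl)Cl`.

Start with the ketene side. C8 carries two chlorine atoms and has C5 as its other neighbour. C5 is the central carbon of the cumulated unit: double to C8 on one side, double to oxygen on the other, with no substituent at all. On the alkyne side, C4 bears the methyl group and C7 bears the terminal hydrogen, and the triple bond C7-C4 links them. So each partner brings two adjacent carbons, and neither pair is symmetric: C8 and C5 differ, and so do C4 and C7. Two ways of pairing them can be drawn. The one here joins C8 to C4 and C5 to C7.

Now read the product. C8-C4 and C5-C7 are the two new bonds. The carbon with the two chlorine atoms stands next to the methyl-bearing carbon, and the carbonyl carbon stands next to the carbon with the hydrogen. C8-C5 drops to a single bond, while the carbon-oxygen double bond at C5 stays as drawn. C7-C4 drops from triple to double.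

Check the valences around the ring. C5 has oxygen, C8 and C7. C8 has two chlorine atoms, C5 and C4. C4 has the methyl group, C8 and C7. C7 has its hydrogen, C4 and C5. The product as drawn is a four-membered carbon ring with a ketone, a methyl group and two chlorine atoms on it. Nothing leaves and no hydrogen moves: every atom of the two partners is in the product.

How high is the barrier to this ring?

No structure was relaxed in a solvent: each number there rests on single points at the gas-phase geometries and is set against the gas phase; energies are electronic, at B3LYP-D3(BJ)/def2-SVP, the barrier counted from the complex of the two partners; 0.5 kcal/mol or less counts as about the same.

The calculation gives this ring closure a barrier of 14.9 kcal/mol in the gas phase.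

For acetonitrile, the conductor-like model lowers the barrier by 4.7 kcal/mol; SMD lowers it by 5.7 kcal/mol.

For toluene, the conductor-like model lowers the barrier by 2.4 kcal/mol; SMD lowers it by 3.4 kcal/mol.

Acetonitrile leaves the barrier 2.3 kcal/mol below where toluene leaves it, both in the conductor-like model.

By charge is meant the IAO charge.

The labelled atoms are C4 and C7 of the alkyne and C5 and C8 of the ketene: at them C8-C4 and C5-C7 form, C8-C5 drops to a single bond and C7-C4 drops from triple to double.

Signs aside, the labelled atoms bear 0.12 e less charge at the transition state than at the reactant end of the path.

Of every 100 steps computed alike whose labelled atoms bear over 0.10 e less charge, signs aside, at the transition state, acetonitrile in the conductor-like model lowers the barrier in 31, leaves it about the same in 35 and raises it in 34: this step is one of the 31 with the lower barrier; in SMD acetonitrile lowers this step's barrier.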